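What does this four-membered ring do when it opens, and how high is the barrier on the way there?

Take the reaction as drawn, `FC(F)(F)O[C@@H:9]1[CH:3]=[CH:2][CH2:6]1>>FC(F)(F)O/[CH:9]=[CH:3]/[CH:2]=[CH2:6]`, and look at the groups on the reacting atoms. C9 is the ring carbon that carries the trifluoromethoxy group through its oxygen, and it also carries one hydrogen. Its two ring neighbours are C3 and C6. C3 bears one hydrogen and is joined by the ring double bond to C2, which bears one hydrogen as well. C6 is the methylene carbon, bonded to C2 and to C9, with no group of its own. So the drawing is a cyclobutene, a ring of four carbons with one substituent, and that substituent stands on a saturated carbon right next to the double bond. The three fluorines sit on the carbon beyond the oxygen, and no bond of that group changes.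

Now read the right-hand side. It is an open chain of the same four carbons, in the order C9, C3, C2, C6, with the trifluoromethoxy group still on C9. The ring is gone, so one ring bond has to break, and the pair of atoms no longer joined is C9 and C6. C9-C6 breaks. C9-C3 rises to a double bond. C2-C6 rises to a double bond as well. C3-C2 drops to a single bond. No new bond forms between atoms that were apart: every other neighbour in the chain stays a neighbour. The stereocentre drawn at C9 is lost, the methylene carbon becomes the end of the diene, and the oxygen and C2 are drawn trans across the new double bond at C9.

How high is the pass between the ring and the open diene?

No structure was relaxed in a solvent: each number there rests on single points at the gas-phase geometries and is set against the gas phase; energies are electronic, at B3LYP-D3(BJ)/def2-SVP, the barrier counted from the minimum at the reactant end of the path; 0.5 kcal/mol or less counts as about the same. The calculation finds a barrier of 28.0 kcal/mol in the gas phase for the opening of this ring. In acetonitrile the conductor-like model raises the barrier by 0.8 kcal/mol and SMD raises it by 1.6 kcal/mol. In toluene the conductor-like model raises the barrier by 0.4 kcal/mol and SMD raises it by 1.3 kcal/mol: the first counts as about the same as in the gas phase. Between the two solvents in the conductor-like model the barrier differs by 0.4 kcal/mol, which counts as about the same. By charge is meant the IAO charge. The labelled atoms are the four carbons as drawn, with C9 bearing the trifluoromethoxy group, C3 and C2 the ring double bond, and C6 the methylene carbon: at them C9-C6 breaks, C9-C3 rises to a double bond, C2-C6 rises to a double bond, and C3-C2 drops to a single bond. At the transition state the labelled atoms bear about as much charge, signs aside, as at the reactant end of the path. In every 100 steps computed alike whose labelled atoms bear about as much charge, signs aside, at the transition state, acetonitrile in the conductor-like model lowers the barrier in 51, raises it in 16 and leaves it about the same in 33: this step belongs to the 16 with the higher barrier; in SMD acetonitrile raises this step's barrier.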